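Bonds to make and break, by label, in `N[C:4](O)=[O:5].O[C:1]1([OH:8])C[CH2:9]1>>N[C:4](O)([OH:5])[CH2:9]C[C:1](O)=[O:8]`: C4-C9 forms, O5-H8 forms, C9-C1 breaks, O8-H8 breaks. The bonds that change in this step: a carbon-carbon bond forms, a hydrogen-oxygen bond forms, a carbon-carbon bond breaks, a hydrogen-oxygen bond breaks, a carbon-oxygen single bond becomes a double bond and a carbon-oxygen double bond becomes a single bond; the members of its class, steps that start from two molecules, drawn from a public data set and recomputed here, share this pattern. Of a structure only the changing bonds, and which of them have an atom in common, decide on membership; 10 non-hydrogen atoms is the largest member's size. The left-hand molecule is carbamic acid: C4 is its carbonyl carbon, bearing an amino group, a hydroxyl group and a double bond to O5. The right-hand molecule is a cyclopropane with two hydroxyl groups on the ring carbon C1. One of those hydroxyl groups is O8 with its hydrogen H8; the other has no label. As drawn, C1 has four single bonds: two to oxygen and two to ring carbons. C9 is a ring methylene with two hydrogens, bonded to C1 and to the third ring carbon, an unlabelled methylene. H8 passes from O8 to O5, and C9 passes from C1 to C4. C1-O8 rises to a double bond, and C4-O5 drops to a single bond. At the saddle point the reacting atoms form a ring of six atoms: C4, C9, C1, O8, H8 and O5. The product is an open chain with C4-C9 as its new bond. C4 now bears the amino group, two hydroxyl groups and C9. C1 is now the carbon of a carboxylic acid group, with O8 as its carbonyl oxygen, and the former third ring carbon links it to C9. The geometries come from B3LYP-D3(BJ)/def2-SVP; the barriers, electronic energies in the gas phase, count from the separated molecules. Between B3LYP/def2-SVP and B3LYP-D3(BJ)/def2-SVP this step's barrier moves by -6.0 kcal/mol: from 41.1 kcal/mol to 35.1 kcal/mol. For that change the class's median is -6.4 kcal/mol over 119 steps computed alike; eight of ten lie between -8.1 kcal/mol and -5.0 kcal/mol; this step lies inside that span. Take the barrier at B3LYP/def2-SVP of a next step computed alike and add the median of its class; the barrier at B3LYP-D3(BJ)/def2-SVP should lie within 1.7 kcal/mol of that: the sum lay that near in eight of ten or more of the steps counted. If nothing is added, this step's barrier at B3LYP/def2-SVP is 6.0 kcal/mol off the one at B3LYP-D3(BJ)/def2-SVP; the sum with the median, 34.7 kcal/mol, is 0.4 kcal/mol off, within the allowance. The 119 steps counted include this step.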